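`Clc1ccccc1/[CH:1]=[S+:4]/[O-:8].CS[CH:3]=[CH2:6]>>CS[C@H:3]1[C@H:1](c2ccccc2Cl)[S:4][O:8][CH2:6]1`

`Fc1c(F)c(F)c(/[CH:1]=[S+:4]/[O-:8])c(F)c1F.CS[CH:3]=[CH2:6]>>CS[C@H:3]1[C@H:1](c2c(F)c(F)c(F)c(F)c2F)[S:4][O:8][CH2:6]1`

Taken from left to right as drawn, the one reaction is a 1,3-dipolar cycloaddition of a sulfine (a thiocarbonyl oxide) to an alkene and so is the other.

Notes to self: the 2-chlorophenyl member and the pentafluorophenyl member share the same reacting atoms and the same alkene partner. Left-hand side of each: a sulfine, with C1 double-bonded to S4, the formal plus charge on S4, and the formal minus charge on O8, which is bonded to S4. Beside it stands the alkene, with C3 double-bonded to C6, a methylthio group on C3 and C6 as a methylene end. Right-hand side of each: one neutral molecule, a saturated five-membered ring that runs C1, S4, O8, C6, C3 and back to C1, with the sulfur and the oxygen next to each other.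

New on the right-hand side: C1-C3 and O8-C6, two bonds that the left-hand side lacks. C1-S4 drops to a single bond, and so does C3-C6. Both formal charges are gone.

The one change between the members is the aryl group on C1. In the 2-chlorophenyl member it is a benzene ring with one chlorine on the ring carbon next to the point of attachment. In the pentafluorophenyl member, fluorine occupies all five free ring positions. On both sides of each reaction the group stands directly on C1, an atom whose bonds change. The halogens are further off, out on the ring.

In the solvent model no structure is relaxed again: reactants and products stand as optimised in the gas phase; the reaction energies compared are electronic ones, from the single level B3LYP-D3(BJ)/def2-SVP; right-hand side less left-hand side, taken between the separate, relaxed molecules of the two sides: that is either member's reaction energy; lower means further towards the negative; at 1.0 kcal/mol or less apart, two reaction energies are too close to call.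

For the reaction energy in the gas phase the calculation returns -42.3 kcal/mol for the 2-chlorophenyl member and -39.5 kcal/mol for the pentafluorophenyl member; the two differ by 2.8 kcal/mol, with the 2-chlorophenyl member the lower.

The reaction energies in a conductor-like polarizable continuum model of toluene are -40.4 kcal/mol (the 2-chlorophenyl member) and -38.1 kcal/mol (the pentafluorophenyl member); the 2-chlorophenyl member's reaction energy is the lower of the two, by 2.3 kcal/mol.

The pentafluorophenyl member's reaction energy less the 2-chlorophenyl member's equals the energy of an exchange on paper, in which the pentafluorophenyl member's reaction runs forwards and the 2-chlorophenyl member's backwards.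

The 2-chlorophenyl member's reaction energy shifts by +1.9 kcal/mol between the gas phase and the conductor-like model of toluene; the pentafluorophenyl member's shifts by +1.4 kcal/mol: the difference goes from +2.8 kcal/mol to +2.3 kcal/mol, a change of 0.5 kcal/mol.

For this class the count runs over 480 pairs, which draw on 376 reactions: 0.3 kcal/mol is the median size of a difference's change, 1.8 kcal/mol that of a reaction energy's shift; in eight pairs out of ten the change is 0.5 kcal/mol or less; for the 374 pairs that can be ranked in the gas phase, the ranking in the conductor-like model of toluene is the same in 364, reversed in none and too close to call in 10; this pair was itself counted.

If the pair is a new one of this class, take the difference in the conductor-like model of toluene to be its value in the gas phase: within 0.5 kcal/mol of that value eight times out of ten; the lower member stays the lower in 364 of 374 pairs that can be ranked; single reaction energies are shifted at least twice as much, 1.8 kcal/mol against 0.3 kcal/mol in the median; the accuracy of the continuum model is not what these counts test.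

In this pair the difference changes by 0.5 kcal/mol, within the rule's 0.5 kcal/mol; the 2-chlorophenyl member stays the lower member, in the gas phase and in the conductor-like model of toluene.

How often such an estimate holds was counted on some computed cases of the class; for further cases it may hold less often.

Oxidised sulfur needs a larger basis than def2-SVP. On the same geometries the more reliable ωB97M-V/def2-TZVP gives gas-phase reaction energies of -36.0 kcal/mol for the 2-chlorophenyl member and -32.9 kcal/mol for the pentafluorophenyl member.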